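`Br[C:6]#[N+:4][O-:8].O=C1CCC[CH:5]=[C:7]1Cl>>O=C1CCC[C@H:5]2[C:6](Br)=[N:4][O:8][C@@:7]12Cl`

`N#C[C:6]#[N+:4][O-:8].O=C1CCC[CH:5]=[C:7]1Cl>>N#C[C:6]1=[N:4][O:8][C@:7]2(Cl)C(=O)CCC[C@H:5]12`

Each of the two reactions drawn here, read from left to right, is a 1,3-dipolar cycloaddition of a nitrile oxide to an alkene.

Both reactions share one alkene partner, a six-membered cyclic ketone whose ring double bond joins C5 and C7. C7 carries a chlorine atom and stands next to the carbonyl carbon; C5 carries a hydrogen atom. Both also share the reacting chain of the nitrile oxide, C6, N4 and O8, with C6-N4 drawn as a triple bond, a formal positive charge on N4 and a formal negative charge on O8. Two bonds form: C6-C5 and O8-C7. No bond breaks as drawn. C5-C7 drops to a single bond, and C6-N4 drops to a double bond. The one change from member to member is the group on C6: a bromine atom in the bromo member, a cyano group in the cyano member. This group sits directly on C6, an atom that gains a bond, and it stays there in the product. Each product is a bicycle: a five-membered ring of C5, C6, N4, O8 and C7 shares C5-C7 with the six-membered ring of the ketone. C7 now bears the chlorine atom and O8, and C5 keeps its hydrogen atom; both are drawn as stereocentres.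

One set of geometries, from the gas phase, serves both media; a gap is called only where it is larger than 1.0 kcal/mol; the numbers compared are electronic energies at B3LYP-D3(BJ)/def2-SVP; both members' barriers are counted from the separated molecules. In the gas phase the calculation gives 6.1 kcal/mol for the bromo member and 9.0 kcal/mol for the cyano member; the gap is 2.9 kcal/mol, and the lower barrier is the bromo member's. The barriers in a conductor-like polarizable continuum model of toluene are 6.9 kcal/mol for the bromo member and 9.5 kcal/mol for the cyano member; the bromo member's is the lower by 2.6 kcal/mol. Between the gas phase and the conductor-like model of toluene the two barriers move by +0.8 kcal/mol (the bromo member) and +0.5 kcal/mol (the cyano member); taken as the cyano member's barrier less the bromo member's, the gap is +2.9 kcal/mol in the gas phase and +2.6 kcal/mol in the conductor-like model of toluene, a move of 0.3 kcal/mol. For the 781 pairs counted in this class, which 884 reactions make up, the sizes of the moves have these medians: 0.9 kcal/mol for a barrier, 0.2 kcal/mol for a gap; for eight of ten gaps the move is 0.4 kcal/mol or less; of the 445 pairs whose gap is called in the gas phase, the order in the conductor-like model of toluene is the same in 420, the reverse in none and too close to call in 25; this pair is among those counted. For a further pair of this class, the gap in the gas phase carries over to the conductor-like model of toluene as it is, within 0.4 kcal/mol in eight cases of ten; a barrier by itself moves by 0.9 kcal/mol in the median, at least twice as far as a gap (0.2 kcal/mol); the 0.4 kcal/mol comes from the spread of the gaps' moves and says nothing of the error of the continuum model. For this pair the gap's move is 0.3 kcal/mol: within the 0.4 kcal/mol that covers eight cases of ten; the order of the two holds, with the bromo member the lower in the gas phase as in the conductor-like model of toluene.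

How often such an estimate holds was counted on some computed cases of the class; for further cases it may hold less often.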